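Four bonds have to be checked atom by atom: in `CC(C)[N@H+:6](C)[BH3-:3].O=[C:8]=[O:9]>>CC(C)[N:6](C)[BH2:3].O=[CH:8][OH:9]`, H6-O9 and H3-C8 form, and H6-N6 and B3-H3 break. The step drawn here, read from left to right, is a transfer of two hydrogens from an amine borane to carbon dioxide.

Take nothing on trust and read the left side of the arrow atom by atom. In `[BH3-:3][N@@H+:6](C)C(C)C`, N6 carries H6, a methyl group, an isopropyl group and the boron B3, and B3 carries H3 and two further hydrogens. In `O=[C:8]=[O:9]`, C8 stands between two oxygens, O9 among them, with a double bond to each. On the right side, `[BH2:3][N:6](C)C(C)C` has lost H3 and H6, and in `O=[CH:8][OH:9]` C8 carries the former H3 and O9 carries the former H6. C8-O9 drops to a single bond, and the other oxygen stays doubly bonded to C8. B3 and N6 are bonded on both sides of the arrow. H3 and H6 start on neighbouring atoms, B3 and N6, and finish on neighbouring atoms, C8 and O9.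

The drawing shows where the atoms start and finish; it is silent on the path between, so the calculation has to be asked. The level is B3LYP-D3(BJ)/def2-SVP in the gas phase, the energies are given in electronic energy and a barrier is counted from the complex of the two partners, unless something else is named. By bond order is meant the Wiberg bond order in the IAO basis.

How far from O9 is H6 at a point on the climb, and how far from C8 is H3? The point at 23% of the stretch of the path in which the bonds change has an electronic energy at B3LYP-D3(BJ)/def2-SVP in the gas phase of 13.8 kcal/mol above the complex of the two partners, with 1.59 Å for H6-O9 (bond order 0.12), 1.74 Å for H3-C8 (0.14), 1.03 Å for H6-N6 (0.76), 1.25 Å for B3-H3 (0.81).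

Do H6-O9 and H6-N6 change one after the other, or as a pair? Along the path H6-O9 and H6-N6 change together. H6-O9 reaches half of its change at 55% of the stretch of the path in which the bonds change, and H6-N6 reaches half of its change at 55% of that stretch.

What of H3, on its way from B3 to C8? B3-H3 reaches half of its change at 46% of that stretch, and H3-C8 reaches half of its change at 47% of that stretch.

Where on the path does the transition state lie? The transition state is reached at 54% of that stretch.

How high does it stand? In the calculation, the saddle point carries a barrier of 22.9 kcal/mol above the complex of the two partners, in electronic energy at B3LYP-D3(BJ)/def2-SVP in the gas phase. Beside it stands a barrier of 28.2 kcal/mol above the complex of the two partners, in electronic energy at ωB97M-V/def2-TZVP//B3LYP-D3(BJ)/def2-SVP in the gas phase.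

What do H6 and H3 look like at that saddle point, with N6, O9, B3 and C8 around them? The point at 54% of the stretch of the path in which the bonds change has an electronic energy at B3LYP-D3(BJ)/def2-SVP in the gas phase of 22.9 kcal/mol above the complex of the two partners, with 1.24 Å for H6-O9 (bond order 0.41), 1.23 Å for H3-C8 (0.61), 1.24 Å for H6-N6 (0.46), 1.56 Å for B3-H3 (0.31).

The point at 54% of that stretch is not the path's end: its energy stands 18.2 kcal/mol above the minimum at the product end of the path. The calculation finds a reaction energy of 4.7 kcal/mol between the minima at the two ends of the path, in electronic energy at B3LYP-D3(BJ)/def2-SVP in the gas phase.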